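On the ring of `N#CC[C:8]1=[CH:1][CH2:7][S:6](=O)(=O)[C@@H:9]1c1ccccc1`, a phenyl group and one hydrogen stand on C9, a methylene group bearing the cyano group stands on C8, and two oxygens stand on S6. Drawn in full, the step is `N#CC[C:8]1=[CH:1][CH2:7][S:6](=O)(=O)[C@@H:9]1c1ccccc1>>N#CC/[C:8]([CH:1]=[CH2:7])=[CH:9]\c1ccccc1.O=[S:6]=O`. The step drawn here, read from left to right, is a cheletropic loss of sulfur dioxide from a 3-sulfolene to a diene.

The reactant is a cyclic sulfone whose ring has five members: four carbons and one sulfur. In this ring S6 is bonded to C7 and C9, C7 is a methylene carbon bonded to C1, C1 carries one hydrogen and is double-bonded to C8, and C8 is singly bonded to C9. C9 is the stereocentre of the drawing. The product side consists of two separate molecules: the open-chain diene `[CH2:7]=[CH:1]/[C:8](=[CH:9]/c1ccccc1)CC#N` and sulfur dioxide `O=[S:6]=O`, with S6 as the central atom of the latter. Two bonds break: C7-S6 and C9-S6 are lost, and S6 has no bond to carbon on the product side. No pair of atoms that is unbonded in the reactant is bonded in the products. C7-C1 rises to a double bond, and C8-C9 rises to a double bond, while C1-C8 drops to a single bond. The diene chain runs through C7, C1, C8 and C9, with C7 as a terminal carbon carrying two hydrogens. C9 is an alkene carbon in the diene and is no stereocentre there. As drawn, the phenyl group on C9 and the cyano-bearing methylene group on C8 lie on the same side of C8-C9.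

By reaction energy is meant the difference between the separate, relaxed molecules of the two sides; both levels are run on one set of geometries, from B3LYP-D3(BJ)/def2-SVP; the energies are electronic, in the gas phase. The reaction energy of this step is -1.1 kcal/mol at B3LYP/def2-SVP, 7.4 kcal/mol at B3LYP-D3(BJ)/def2-SVP; that is a shift of +8.5 kcal/mol; the reaction energy's sign turns between the two levels. Over 493 counted steps of this class, the median shift is +7.6 kcal/mol, with eight of ten between +6.3 kcal/mol and +10.1 kcal/mol; this step, one of those counted, lies inside that span. As to a further step of the class, the estimate of the reaction energy at B3LYP-D3(BJ)/def2-SVP is the value at B3LYP/def2-SVP plus 7.6 kcal/mol, give or take 2.5 kcal/mol, as far as that span reaches from the median; such a margin covers the move from one level to the other and says nothing of the error left at the second. For this step the rule yields -1.1 kcal/mol plus 7.6 kcal/mol, that is 6.5 kcal/mol; the calculation at B3LYP-D3(BJ)/def2-SVP has 7.4 kcal/mol; the difference, 0.9 kcal/mol, is inside the margin. B3LYP-D3(BJ)/def2-SVP puts this step's reaction energy too low: on the same geometries ωB97M-V/def2-TZVP gives +16.4 kcal/mol.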